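Look at the reaction as drawn: `C=C/[CH:4]=[N+:2](/C)[O-:6].C[C:9]([N+](=O)[O-])=[CH2:3]>>C=C[C@H:4]1[N:2](C)[O:6][CH2:3][C@@:9]1(C)[N+](=O)[O-]`. What sits on the reacting atoms? In the first molecule, C4 carries a vinyl group and one hydrogen and is double-bonded to N2. N2 carries a methyl group and a formal plus charge, and its neighbour O6 carries a formal minus charge. In the second molecule, C9 carries a methyl group and a nitro group and is double-bonded to C3, a methylene end. As drawn, from left to right, this step is a 1,3-dipolar cycloaddition of a nitrone to an alkene. Which bonds must change? You can read two new bonds off the drawing: C4-C9 forms between the two substituted carbons, and O6-C3 forms between the oxygen and the methylene end. C4-N2 and C9-C3 each drop to a single bond. At the saddle point the five reacting atoms form a ring, and its shape is exo, with the nitro group as the reference group. And what is new in the product, `C=C[C@H:4]1[N:2](C)[O:6][CH2:3][C@@:9]1(C)[N+](=O)[O-]`? You now have a ring of five atoms, closed by the two new bonds. C4 and C9 are stereocentres, and N2 and O6 bear no formal charge. One level throughout, B3LYP-D3(BJ)/def2-SVP, geometries and harmonic frequencies included; 298.15 K, ideal gases at 1 atm each; in this class two molecules meet at the saddle point; each barrier is taken from the separated molecules. Three terms lead from the electronic barrier to the free energy of activation: zero-point energy, thermal enthalpy, and minus the temperature times the entropy, each as a change. This step's barrier goes from 6.1 kcal/mol in electronic energy to 21.3 kcal/mol in free energy: by +15.2 kcal/mol. By itself the entropy term is +14.3 kcal/mol: two molecules that moved freely are one unit at the saddle point, and that motion is now vibration. +14.6 kcal/mol is the median correction over 318 of the class's steps, and +13.6 kcal/mol to +15.5 kcal/mol holds four in five of them; the step told here lies inside that range. A margin of 1.0 kcal/mol around the electronic barrier plus 14.6 kcal/mol took in at least four in five of these steps: keep it for a further step. Here: 20.7 kcal/mol by the sum, 21.3 kcal/mol by the calculation: 0.6 kcal/mol apart, inside the margin.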